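The step as drawn is `[CH2:1]=[CH:3][CH:2]=[CH2:7].Fc1cccc(C[CH:8]=[O:4])c1>>Fc1cccc(C[C@H:8]2[CH2:1][CH:3]=[CH:2][CH2:7][O:4]2)c1`. I start with what sits on the atoms that react. On the aldehyde, C8 carries one hydrogen and a methylene group, and that methylene leads on to a benzene ring bearing fluorine. O4 is the carbonyl oxygen, bonded to C8 alone. On the diene, C1 and C7 are bare methylene ends, with C3 and C2 joining them in the middle of the chain.

The step drawn here, read from left to right, is a hetero-Diels-Alder reaction of a diene with a heterodienophile.

Two bonds form, C1-C8 and C7-O4. In the drawing, C8-O4 drops to a single bond, C1-C3 and C2-C7 drop to single bonds, and C3-C2 rises to a double bond. The product carries a six-membered ring with one oxygen in it. The transition state is endo, and its reacting atoms form a ring of six atoms.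

How high is the barrier to this step? From which starting point should I count it? And how far does the number move when the method changes on the very same structures?

Here the level is ωB97M-V/def2-TZVP//B3LYP-D3(BJ)/def2-SVP in the gas phase, energies are told in electronic energy and a barrier is measured from the separated molecules, save where something else is named. Measured that way, the transition state stands at a barrier that comes to 24.2 kcal/mol in electronic energy above the separated molecules at ωB97M-V/def2-TZVP//B3LYP-D3(BJ)/def2-SVP in the gas phase.

Two molecules can also sit together as a complex at the reactant end of the path, and that gives a second place to start. The calculation has a barrier that comes to 26.6 kcal/mol in electronic energy above the complex of the two partners at ωB97M-V/def2-TZVP//B3LYP-D3(BJ)/def2-SVP in the gas phase.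

The level used for the geometries has its own pair of starting points, and these can be set side by side as well. Counted from the complex of the two partners the barrier in electronic energy at B3LYP-D3(BJ)/def2-SVP in the gas phase is 4.2 kcal/mol higher than counted from the separated molecules. One caution: in a basis of this size each partner borrows the other's basis functions once the two are close, which lowers the complex and the transition state by a few kcal/mol against the separated molecules (basis-set superposition).

Now I keep the structures and change the method. What does each method give? On the geometries optimised at B3LYP-D3(BJ)/def2-SVP, the saddle point's and those of the minima on both sides, the barrier in electronic energy above the separated molecules in the gas phase comes to 17.5 kcal/mol at B3LYP-D3(BJ)/def2-SVP, 27.8 kcal/mol at B3LYP/6-31G(d), 20.0 kcal/mol at M06-2X/6-31G(d), 15.7 kcal/mol at PBE0-D3(BJ)/def2-SVP and 24.2 kcal/mol at ωB97M-V/def2-TZVP.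

Each of these can be held against the level that produced the geometries. Set against B3LYP-D3(BJ)/def2-SVP, B3LYP/6-31G(d)//B3LYP-D3(BJ)/def2-SVP raises the barrier, counted from the separated molecules, by 10.3 kcal/mol; both barriers are in electronic energy in the gas phase. Next, set against B3LYP-D3(BJ)/def2-SVP, M06-2X/6-31G(d)//B3LYP-D3(BJ)/def2-SVP raises the barrier, counted from the separated molecules, by 2.5 kcal/mol; both barriers are in electronic energy in the gas phase. Finally, set against B3LYP-D3(BJ)/def2-SVP, PBE0-D3(BJ)/def2-SVP//B3LYP-D3(BJ)/def2-SVP lowers the barrier, counted from the separated molecules, by 1.8 kcal/mol; both barriers are in electronic energy in the gas phase.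

What happens once a solvent surrounds the molecules? Two models of one solvent come side by side: at B3LYP-D3(BJ)/def2-SVP, in electronic energy, a conductor-like polarizable continuum model of toluene in place of the gas phase raises the barrier, counted from the separated molecules, by 1.1 kcal/mol; at B3LYP-D3(BJ)/def2-SVP, in electronic energy, the SMD (solvation model based on density) continuum model of toluene in place of the gas phase raises the barrier, counted from the separated molecules, by 1.4 kcal/mol. A second solvent gets the same two models: at B3LYP-D3(BJ)/def2-SVP, in electronic energy, a conductor-like polarizable continuum model of acetonitrile in place of the gas phase raises the barrier, counted from the separated molecules, by 2.0 kcal/mol; at B3LYP-D3(BJ)/def2-SVP, in electronic energy, the SMD (solvation model based on density) continuum model of acetonitrile in place of the gas phase raises the barrier, counted from the separated molecules, by 1.8 kcal/mol.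

Where does the step lead?

The path ends with a reaction energy that comes to -19.4 kcal/mol in electronic energy between the minima at the two ends of the path at B3LYP-D3(BJ)/def2-SVP in the gas phase.

The second calculation gives a reaction energy that comes to -20.8 kcal/mol in electronic energy between the minima at the two ends of the path at ωB97M-V/def2-TZVP//B3LYP-D3(BJ)/def2-SVP in the gas phase.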